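`O=C[C:9]1=[C:2](c2ccccc2)[CH2:6][O:8][C:5](=O)[CH2:3]1>>O=C[C:9]([C:2](c1ccccc1)=[CH2:6])=[CH2:3].O=[C:5]=[O:8]`

`O=[C:5]1[CH2:3][C:9](C(F)(F)F)=[C:2](c2ccccc2)[CH2:6][O:8]1>>O=[C:5]=[O:8].FC(F)(F)[C:9](=[CH2:3])[C:2](c1ccccc1)=[CH2:6]`

As drawn, from left to right, either reaction is a retro-hetero-Diels-Alder loss of carbon dioxide from a 3,6-dihydro-2-pyranone to a diene.

Both the formyl member and the trifluoromethyl member start from the same six-membered ring, which holds one ring oxygen, a carbonyl group and a carbon-carbon double bond. In the labelled drawings the ring runs from C9 through C2, C6, O8, C5 and C3 back to C9. C9 and C2 are the two carbons of the ring double bond, and a phenyl group stands on C2. C6 and C3 are methylene carbons: C6 links C2 to the ring oxygen O8, and C3 links C9 to C5. C5 is the carbonyl carbon of the ring ester. In both reactions C3-C5 breaks and C6-O8 breaks. Neither reaction forms a new bond between two atoms. C3-C9 rises to a double bond, C2-C6 rises to a double bond, O8-C5 rises to a double bond, and C9-C2 drops to a single bond. The one group that differs stands on C9: a formyl group in the formyl member, a trifluoromethyl group in the trifluoromethyl member. C9 is neither end of a bond that breaks. It is the direct neighbour of C3, and C3 is one end of the breaking bond to C5. Each reaction gives two products. One is carbon dioxide, built from C5, O8 and the carbonyl oxygen. The other is a diene with methylene ends at C3 and C6, its inner carbons C9 and C2 keeping their groups.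

For either member a barrier is the height above the reactant at its lowest located minimum; every barrier below is an electronic energy in the gas phase; no lower barrier is named where the two lie within 1.0 kcal/mol; the energies at both levels rest on the geometries optimised at B3LYP-D3(BJ)/def2-SVP.

The formyl member comes to a barrier of 46.0 kcal/mol at B3LYP-D3(BJ)/def2-SVP, the trifluoromethyl member to one of 44.1 kcal/mol; between the two lies a gap of 1.9 kcal/mol, the trifluoromethyl member being the lower.

At B3LYP-D3(BJ)/def2-TZVP the calculation gives 43.2 kcal/mol for the formyl member and 41.6 kcal/mol for the trifluoromethyl member; between the two lies a gap of 1.6 kcal/mol, the trifluoromethyl member being the lower.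

The formyl member's barrier moves by -2.8 kcal/mol from B3LYP-D3(BJ)/def2-SVP to B3LYP-D3(BJ)/def2-TZVP, the trifluoromethyl member's by -2.5 kcal/mol: the gap (the trifluoromethyl member's barrier less the formyl member's) goes from -1.9 kcal/mol to -1.6 kcal/mol and so moves by 0.3 kcal/mol.

With 387 pairs of 306 reactions of this class counted, 3.0 kcal/mol is the median size of a barrier's move and 0.4 kcal/mol that of a gap's; eight of ten gaps move by 0.8 kcal/mol or less; where the gap is called at B3LYP-D3(BJ)/def2-SVP, in 267 pairs, the order holds at B3LYP-D3(BJ)/def2-TZVP in 244, turns in none and is too close to call in 23; this pair is among those counted.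

For a further pair of this class, the gap at B3LYP-D3(BJ)/def2-TZVP is estimated as the gap at B3LYP-D3(BJ)/def2-SVP, plus or minus 0.8 kcal/mol in eight cases of ten; the barriers themselves move at least twice as far: 3.0 kcal/mol in the median against 0.4 kcal/mol; how true either level is lies outside these numbers.

Here the gap moves by 0.3 kcal/mol and so lies within the 0.8 kcal/mol that eight of ten keep; the order of the two holds, with the trifluoromethyl member the lower at B3LYP-D3(BJ)/def2-SVP as at B3LYP-D3(BJ)/def2-TZVP.

How often such an estimate holds was counted on some computed cases of the class; for further cases it may hold less often.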